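`c1ccc([C:8]2=[C:2](C3CCC3)[C:7](=[O:1])[C:10](=[O:5])[O:4]2)cc1>>[O+:5]#[C-:10].c1ccc([C:8](=[O:4])[C:2](C2CCC2)=[C:7]=[O:1])cc1`

`F[C:2]1=[C:8](c2ccccc2)[O:4][C:10](=[O:5])[C:7]1=[O:1]>>[O+:5]#[C-:10].F[C:2]([C:8](c1ccccc1)=[O:4])=[C:7]=[O:1]`

Read from left to right, both reactions drawn here are of one class: each is a loss of carbon monoxide from a furan-2,3-dione to an alpha-oxoketene.

The single change between the two structures is the group on C2: the cyclobutyl member carries a four-membered carbon ring there, and the fluoro member carries a fluorine atom. Everything else in the drawings is shared. Each starting material is a five-membered ring of four carbons and one oxygen. Going round the ring, O4 is bonded to C8, which carries a phenyl group. C8 is double-bonded to C2, and C2 is joined to C7, a carbonyl carbon bearing O1. C7 is joined to C10, a second carbonyl carbon bearing O5, and C10 is bonded to O4, which closes the ring.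

In both members two ring bonds break, O4-C10 and C10-C7, and no new bond forms between atoms that were apart. C10 leaves with O5, and C10-O5 rises to a triple bond. O4-C8 rises to a double bond, so C8 ends up as a ketone carbon holding the phenyl group. C2-C8 drops to a single bond and C7-C2 rises to a double bond.

The varied group stays on C2 throughout. Neither breaking bond touches C2, and C2 stands next to C7, an atom that loses a bond.

The products are carbon monoxide and an alpha-oxoketene, whose C2 holds the varied group and the benzoyl unit.

Both members' barriers are counted from the reactant at its lowest located minimum; no structure is optimised anew in the solvent model: the geometries are the gas-phase ones; the barriers are given in electronic energy, all of them at B3LYP-D3(BJ)/def2-SVP; which barrier is the lower is said only for gaps over 1.0 kcal/mol.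

The cyclobutyl member's barrier stands at 34.2 kcal/mol and the fluoro member's at 36.3 kcal/mol in the gas phase; the gap is 2.1 kcal/mol, and the lower barrier is the cyclobutyl member's.

In a conductor-like polarizable continuum model of acetonitrile, the cyclobutyl member has a barrier of 37.1 kcal/mol and the fluoro member one of 39.5 kcal/mol: the two lie 2.4 kcal/mol apart, and the cyclobutyl member has the lower barrier.

The barriers move by +2.9 kcal/mol for the cyclobutyl member and by +3.2 kcal/mol for the fluoro member between the gas phase and the conductor-like model of acetonitrile; taken as the fluoro member's barrier less the cyclobutyl member's, the gap is +2.1 kcal/mol in the gas phase and +2.4 kcal/mol in the conductor-like model of acetonitrile, a move of 0.3 kcal/mol.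

Among 345 counted pairs that 238 reactions of the class form, by size, the median move is 3.0 kcal/mol for a barrier and 0.4 kcal/mol for a gap, and eight gaps of ten move by 0.9 kcal/mol or less; where the gap is called in the gas phase, in 196 pairs, the order holds in the conductor-like model of acetonitrile in 183, turns in none and is too close to call in 13; this pair is among those counted.

For a further pair of this class, take the gap in the gas phase as the estimate of the gap in the conductor-like model of acetonitrile, usually to within 0.9 kcal/mol; a single barrier is another matter: its median move, 3.0 kcal/mol, is at least twice the gap's, 0.4 kcal/mol; the 0.9 kcal/mol comes from the spread of the gaps' moves and says nothing of the error of the continuum model.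

The gap of this pair moves by 0.3 kcal/mol, which lies within the 0.9 kcal/mol that covers eight cases of ten; the cyclobutyl member has the lower barrier in the gas phase and in the conductor-like model of acetonitrile alike: the order holds.

How often such an estimate holds was counted on some computed cases of the class; for further cases it may hold less often.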